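A: Take `Fc1c(F)c(F)c(C2([S@H+:8][SiH2-:3])CC2)c(F)c1F>>Fc1c(F)c(F)c(C2([S:8][SiH3:3])CC2)c(F)c1F`: Si3-H8 has to form and S8-H8 has to break. As drawn, from left to right, this step is a shift of a hydrogen from sulfur to silicon in the Lewis adduct of a silylene with a single thiol molecule, the second half of the insertion into the S-H bond, computed in the gas phase.

B: What do the two sides look like as drawn?

A: On the left, S8 carries H8 and a positive formal charge, and Si3 carries a negative formal charge. S8 is also bonded to a carbon of a three-membered ring, and that same carbon bears a benzene ring with five fluorines. On the right, both formal charges are gone, Si3 holds the former H8, and S8 has two neighbours: Si3 and the ring carbon.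

B: And Si3-S8?

A: It is drawn single on both sides. H8 passes between the two atoms of that link.

B: Where does the geometry come from?

A: The saddle point and the minima on both sides were optimised at B3LYP-D3(BJ)/def2-SVP in the gas phase. Every other level here is a single point on those geometries.

B: Then what is open? How high is the barrier at that level, what do the other levels give, and how far does each stand from the geometry's own level?

A: The setting, unless another is named: electronic energy, B3LYP-D3(BJ)/def2-SVP, the gas phase, with a barrier measured from the reactant at its lowest located minimum. The passage of H8 from S8 to Si3 meets a 15.4 kcal/mol barrier above the reactant at its lowest located minimum, in electronic energy at B3LYP-D3(BJ)/def2-SVP in the gas phase.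

B: Now the single points, one level at a time.

A: The same saddle point gives a 14.4 kcal/mol barrier above the reactant at its lowest located minimum, in electronic energy at B3LYP/def2-SVP//B3LYP-D3(BJ)/def2-SVP in the gas phase.

B: And on the next basis set?

A: There the calculation has a 16.1 kcal/mol barrier above the reactant at its lowest located minimum, in electronic energy at B3LYP/6-31G(d)//B3LYP-D3(BJ)/def2-SVP in the gas phase. Its partner level has a 17.1 kcal/mol barrier above the reactant at its lowest located minimum, in electronic energy at B3LYP-D3(BJ)/6-31G(d)//B3LYP-D3(BJ)/def2-SVP in the gas phase.

B: What about the remaining two levels?

A: One comes to a 16.7 kcal/mol barrier above the reactant at its lowest located minimum, in electronic energy at B3LYP-D3(BJ)/def2-TZVP//B3LYP-D3(BJ)/def2-SVP in the gas phase. The other comes to an 18.5 kcal/mol barrier above the reactant at its lowest located minimum, in electronic energy at ωB97X-D/def2-TZVP//B3LYP-D3(BJ)/def2-SVP in the gas phase.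

B: What do the two ends of the step give, in the same order of levels?

A: The geometry's own level has a reaction energy of -44.4 kcal/mol between the reactant and the product, each at its lowest located minimum, in electronic energy at B3LYP-D3(BJ)/def2-SVP in the gas phase. Next stands a reaction energy of -45.5 kcal/mol between the reactant and the product, each at its lowest located minimum, in electronic energy at B3LYP/def2-SVP//B3LYP-D3(BJ)/def2-SVP in the gas phase. The next pair of levels has a reaction energy of -47.3 kcal/mol between the reactant and the product, each at its lowest located minimum, in electronic energy at B3LYP/6-31G(d)//B3LYP-D3(BJ)/def2-SVP in the gas phase, and then a reaction energy of -46.1 kcal/mol between the reactant and the product, each at its lowest located minimum, in electronic energy at B3LYP-D3(BJ)/6-31G(d)//B3LYP-D3(BJ)/def2-SVP in the gas phase. The remaining two have a reaction energy of -44.5 kcal/mol between the reactant and the product, each at its lowest located minimum, in electronic energy at B3LYP-D3(BJ)/def2-TZVP//B3LYP-D3(BJ)/def2-SVP in the gas phase, and then a reaction energy of -47.4 kcal/mol between the reactant and the product, each at its lowest located minimum, in electronic energy at ωB97X-D/def2-TZVP//B3LYP-D3(BJ)/def2-SVP in the gas phase.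

B: Back to the barrier. What does the dispersion term do on the geometry's own basis set?

A: At B3LYP-D3(BJ)/def2-SVP, in electronic energy, the D3(BJ) dispersion term moves the barrier, counted from the reactant at its lowest located minimum, by 1.0 kcal/mol: the two values count as about the same.

B: And the shifts against the geometry's own level, taken in the same order?

A: Going from B3LYP-D3(BJ)/def2-SVP to B3LYP/6-31G(d)//B3LYP-D3(BJ)/def2-SVP, in electronic energy in the gas phase, moves the barrier, counted from the reactant at its lowest located minimum, by 0.7 kcal/mol: the two values count as about the same. For the partner level, going from B3LYP-D3(BJ)/def2-SVP to B3LYP-D3(BJ)/6-31G(d)//B3LYP-D3(BJ)/def2-SVP, in electronic energy in the gas phase, raises the barrier, counted from the reactant at its lowest located minimum, by 1.7 kcal/mol.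

B: That leaves two.

A: Going from B3LYP-D3(BJ)/def2-SVP to B3LYP-D3(BJ)/def2-TZVP//B3LYP-D3(BJ)/def2-SVP, in electronic energy in the gas phase, raises the barrier, counted from the reactant at its lowest located minimum, by 1.3 kcal/mol. For the last level, going from B3LYP-D3(BJ)/def2-SVP to ωB97X-D/def2-TZVP//B3LYP-D3(BJ)/def2-SVP, in electronic energy in the gas phase, raises the barrier, counted from the reactant at its lowest located minimum, by 3.1 kcal/mol.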